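Only the structures, the bonds that change, the level and the medium lay before the forecaster; no number of the calculation was in view. Partner A is `CC(=O)[CH:4](N)[OH:5]`, which bears H5, C4, O5 and H4, and partner B is `C[C:7]#[N:2]`, which bears N2 and C7. C4 of partner A carries an amino group, an acetyl group, the hydroxyl group O5-H5 and the hydrogen H4. C7 of partner B carries a methyl group and is triply bonded to N2. Two bonds break, C4-H4 and O5-H5, and two bonds form, C7-H4 and N2-H5. C4-O5 rises to a double bond, and C7-N2 drops to a double bond. The reacting atoms H4, C4, O5, H5, N2 and C7 form a ring of six atoms at the transition state.

The forecaster pictured a single cyclic transfer, with H5 moving to N2 as a proton and H4 moving to C7 as a hydride-like unit. The forecaster reasoned that the amino group on C4 should lower the cost of losing the hydride. It reasoned that the nitrile should be a reluctant hydrogen acceptor, with its strong triple bond, its poorly basic nitrogen and a costly bend away from linear. The forecaster argued that the methyl group on C7 should do nothing to activate that carbon toward hydride. The forecaster judged that two hydrogens moving around a six-membered ring should be a costly event even with a good donor, and it reasoned that the nitrile should make matters worse. The hydride transfer was expected to be the harder and more advanced event, with C4-H4 strongly stretched. The proton's move to nitrogen was expected to be less advanced, with O5-H5 stretched to a lesser degree. The forecaster reasoned that a strong carbonyl forming at C4-O5 should make the reaction moderately exothermic, and it concluded that the transition state should be central.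

What follows is electronic energy at ωB97M-V/def2-TZVP on geometries from B3LYP-D3(BJ)/def2-SVP in the gas phase wherever nothing else is named, with each barrier counted from the complex of the two partners. The path runs in one stage, and the saddle point has a single imaginary frequency of 1292i cm-1. Reaching that saddle point asks something of each partner: the electronic distortion energy of partner A at B3LYP-D3(BJ)/def2-SVP in the gas phase, 41.7 kcal/mol, is larger than that of partner B, 13.6 kcal/mol. Set against this cost stands an electronic interaction energy of -31.7 kcal/mol between the two distorted partners at the transition state at B3LYP-D3(BJ)/def2-SVP in the gas phase. The first of two computed heights of the saddle point is a barrier of 23.7 kcal/mol in electronic energy above the separated molecules at B3LYP-D3(BJ)/def2-SVP in the gas phase. The second is a barrier of 40.3 kcal/mol in electronic energy above the complex of the two partners at ωB97M-V/def2-TZVP//B3LYP-D3(BJ)/def2-SVP in the gas phase. The blind forecast of 44.0 kcal/mol for the barrier in electronic energy above the complex of the two partners at ωB97M-V/def2-TZVP//B3LYP-D3(BJ)/def2-SVP in the gas phase was 3.7 kcal/mol too high. Across the whole step the calculation places a reaction energy in electronic energy between the minima at the two ends of the path at ωB97M-V/def2-TZVP//B3LYP-D3(BJ)/def2-SVP in the gas phase that comes to -6.8 kcal/mol.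

Now the geometry of the breaking bonds. The optimised structures have C4-H4 measuring 1.11 Å at the reactant end of the path and C4-H4 measuring 1.39 Å at the transition state. The forecast of 1.40 Å for C4-H4 was 0.01 Å too long, which counts as a hit. On the oxygen side the calculation has O5-H5 measuring 0.98 Å at the reactant end of the path and O5-H5 measuring 1.11 Å at the transition state. The forecast of 1.22 Å for O5-H5 was 0.11 Å too long. The forming bonds show C7-H4 measuring 1.37 Å and N2-H5 measuring 1.39 Å. The path ends with C7-H4 measuring 1.11 Å at the product end of the path and N2-H5 measuring 1.03 Å.

How far has each bond come? By bond order is meant the Wiberg bond order in the IAO basis, by charge the IAO charge, at B3LYP-D3(BJ)/def2-SVP. Among the breaking bonds stand C4-H4 with a bond order of 0.44 at the transition state and O5-H5 with a bond order of 0.53. Among the forming bonds stand C7-H4 with a bond order of 0.44 and N2-H5 with a bond order of 0.35. The two bonds between heavy atoms show C4-O5 with a bond order of 1.20 and C7-N2 with a bond order of 2.36. C4-H4 has covered 51% of the way to its product bond order, and O5-H5 has covered 34% of the way to its product bond order. C7-H4 has covered 47% of the way to its product bond order, and N2-H5 has covered 34% of the way to its product bond order. C4-H4 is further along than O5-H5 at the transition state. On average the four forming and breaking bonds stand at 42% of their change in bond order at the transition state, with a synchronicity of 0.87 at the transition state. Charge moves as well: partner A has given up 0.13 e of charge at the transition state, and partner B has taken up 0.13 e of charge at the transition state. The blind forecast that the transition state would be central holds: the transition state is central.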